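Student: How high is the barrier of this step, and what margin do I keep on a further reaction of its class?

Tutor: The ring of atoms in which the bonds change is where we begin, and it comes straight from the reaction as drawn, `Cl[C:9]#[N+:6][O-:1].c1coc([CH:3]=[O:2])n1>>Cl[C:9]1=[N:6][O:1][C@H:3](c2ncco2)[O:2]1`. As drawn, from left to right, this step is a 1,3-dipolar cycloaddition of a nitrile oxide to a carbonyl group. At the saddle point the reacting atoms form a ring of five: C9, N6, O1, C3 and O2. Three of them come from one molecule and two from the other.

Take the three-atom molecule, `[O-:1][N+:6]#[C:9]Cl`, to begin with. A chlorine atom sits on C9, C9 is joined to N6 by a triple bond, and N6 is joined to O1 by a single bond. N6 carries a formal positive charge and O1 a formal negative charge.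

The other molecule, `[O:2]=[CH:3]c1ncco1`, is an aldehyde. C3 carries one hydrogen, a double bond to O2, and an oxazole ring, attached at the ring carbon that stands between the ring oxygen and the ring nitrogen. That oxazole ring is drawn the same on both sides of the arrow.

Now the changes. Two bonds form: C9-O2 joins the chlorine-bearing carbon to the carbonyl oxygen, and O1-C3 joins the oxygen of the three-atom molecule to the carbonyl carbon. O2-C3 drops to a single bond. C9-N6 is drawn as a triple bond in the reactant and as a double bond in the product. O1-N6 is drawn as a single bond on both sides.

The product, `Cl[C:9]1=[N:6][O:1][C@H:3](c2ncco2)[O:2]1`, holds one new ring of five atoms, and both formal charges are gone. In it C9 bears the chlorine, and C3, a stereocentre as drawn, bears its hydrogen and the oxazole ring.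

In this class two molecules meet at the saddle point; level, geometries and harmonic frequencies: B3LYP-D3(BJ)/def2-SVP; ideal gases, 298.15 K, 1 atm each; barriers count from the separated molecules. From electronic to Gibbs free energy a barrier adds three changes: zero-point energy, thermal enthalpy, and entropy times minus the temperature. This reaction's barrier: 6.6 kcal/mol in electronic energy, 20.9 kcal/mol in free energy; the correction is +14.3 kcal/mol. By itself the entropy term is +14.5 kcal/mol: two molecules that moved freely are one unit at the saddle point, and that motion is now vibration. 47 reactions counted for the class: a median correction of +13.7 kcal/mol, four in five between +12.7 kcal/mol and +14.8 kcal/mol; here it lies inside that range. For a further reaction of the class: its electronic barrier plus 13.7 kcal/mol, margin 1.1 kcal/mol: enough in at least four of five counted reactions. This reaction's own sum, 20.3 kcal/mol, misses the computed 20.9 kcal/mol by 0.6 kcal/mol: inside the margin.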